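`CN(C)[C:5](=[CH2:4])[O:9][CH2:3]/[CH:8]=[CH:2]/OC(F)(F)F`

Picture yourself with nothing but two drawings before you. The forecaster thought at once of a shift around a ring of six atoms, C4, C5, O9, C3, C8 and C2, arranged as a boat.

Here is what anyone can read off the drawings. The reactant is `CN(C)[C:5](=[CH2:4])[O:9][CH2:3]/[CH:8]=[CH:2]/OC(F)(F)F` and the product is `CN(C)[C:5]([CH2:4][C@H:2](OC(F)(F)F)[CH:8]=[CH2:3])=[O:9]`. C4-C2 forms. O9-C3 breaks. C5 carries the dimethylamino group, and C2 carries the trifluoromethoxy group.

What did the forecaster make of these two groups? The forecaster reasoned that the lone pair of the dimethylamino group would push electron density toward C4 and would steady the carbonyl group growing at O9. It reasoned that the transition state would therefore be stretched out and somewhat polarised. The forecaster expected this to bring the barrier down from that of a parent without the amino group. The trifluoromethoxy group, the forecaster thought, would push the barrier back up a little. The boat was expected to cost something on top of that. The forecaster concluded that the barrier would end up on the upper side of what such a shift might ask for.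

And the geometry? The forecaster expected a long distance for the forming carbon-carbon bond. It expected the breaking carbon-oxygen bond to be clearly stretched beyond a normal single bond but still some way from gone. The forecaster argued that both changes would be partial, so that the transition state should lie in the middle of the path.

Now to the calculation, and you start with the geometry. How long is the new bond at the saddle point? The optimised structure has a C4-C2 distance of 2.36 Å at the transition state; for scale, keep beside it a C4-C2 distance of 1.54 Å at the product end of the path. On this length, the blind forecast of 2.45 Å for C4-C2 at the transition state came out 0.09 Å too long, which counts as a hit.

Turn to the bond that goes. It sets out with an O9-C3 distance of 1.43 Å at the reactant end of the path, and at the saddle point you find an O9-C3 distance of 1.84 Å at the transition state. The forecast of 2.05 Å for O9-C3 came out 0.21 Å too long.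

How far have the two bonds come in their bonding? One convention is needed here: by bond order is meant the Wiberg bond order in the IAO basis, by charge the IAO charge, at B3LYP-D3(BJ)/def2-SVP. In those terms, C4-C2 stands at 31% of its change in bond order at the transition state, and O9-C3 stands at 47% of its change in bond order. The four bonds of the ring that only change their order can be read in the same way: the computed structure shows a bond order of 1.28 for C5-O9 and a bond order of 1.35 for C3-C8, and beside them a bond order of 1.39 for C4-C5 and a bond order of 1.47 for C8-C2. Over the whole course, the path runs in one stage, with a synchronicity of 0.80 at the transition state. As a single figure for the forming and the breaking bond, the two forming and breaking bonds have made 39% of their change in bond order on average at the transition state. Where does that put the saddle point on the path? The blind forecast that the transition state would be central does not hold: the transition state is early.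

What remains is the height of the climb. A word on the energies is due now: unless something else is named, an energy here is a free energy (harmonic, 1 atm) at PBE0-D3(BJ)/def2-SVP on geometries from B3LYP-D3(BJ)/def2-SVP in the gas phase, and a barrier is counted from the reactant at its lowest located minimum. Take the far end of the path as your bearing: the calculation finds a reaction energy of -34.5 kcal/mol in free energy (harmonic, 1 atm) between the separate, relaxed molecules of the two sides at PBE0-D3(BJ)/def2-SVP//B3LYP-D3(BJ)/def2-SVP in the gas phase. And how high is the saddle point of the boat? It stands at a 24.7 kcal/mol barrier in free energy (harmonic, 1 atm) above the reactant at its lowest located minimum at PBE0-D3(BJ)/def2-SVP//B3LYP-D3(BJ)/def2-SVP in the gas phase. For that number, the blind forecast of 27.0 kcal/mol for the barrier in free energy (harmonic, 1 atm) above the reactant at its lowest located minimum at PBE0-D3(BJ)/def2-SVP//B3LYP-D3(BJ)/def2-SVP in the gas phase came out 2.3 kcal/mol too high.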